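I start with what is drawn. On one side stands the ketene `C[C:4](F)=[C:1]=O`. Its C4 carries a fluorine and a methyl group. C4 is double-bonded to C1, and C1 is double-bonded to an oxygen. On the other side stands the aldehyde `CCC[CH:2]=[O:7]`. Its C2 carries a hydrogen and a propyl group, and C2 is double-bonded to O7. The product is `CCC[C@@H:2]1[O:7][C:1](=O)[C@:4]1(C)F`, with a four-membered ring in it. I read the changes off that ring. Two bonds form: C4-C2 and C1-O7. C4-C1 drops to a single bond. C2-O7 drops to a single bond. C1 keeps its outer oxygen as a carbonyl group, and O7 ends up in the ring.

What should happen, judging from these structures alone? The forecaster reasoned that C1 would be the strongly electrophilic centre and O7 the nucleophilic end. It expected O7 to reach C1 first, with C4-C2 closing later. The forecaster reasoned that density pushed onto C4 would then let C4 attack C2. In the forecaster's view the aldehyde would be a weak nucleophile, and it reasoned that the closing ring would add to the cost. The forecaster thought that both should raise the barrier. It pictured a transition state with one bond nearly made and the other still long. It judged that this mix would look central overall. It expected a single transition state with the second bond forming behind it. The forecaster concluded that the path would run in two stages.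

Now I walk the path from the reactant end. I fix my conventions: energies are given in electronic energy at B3LYP-D3(BJ)/def2-SVP in the gas phase, unless something else is named, and a barrier is counted from the complex of the two partners. I fix one more as well: by bond order is meant the Wiberg bond order in the IAO basis, by charge the IAO charge. My gauges are the two new bonds, C4-C2 and C1-O7. I read a length and a bond order for each at every stop.

I stop on the climb, and at 24% of the stretch of the path in which the bonds change the electronic energy at B3LYP-D3(BJ)/def2-SVP in the gas phase is 16.1 kcal/mol above the complex of the two partners, with C4-C2 at 2.67 Å (bond order 0.12), C1-O7 at 1.75 Å (0.42).

What do I look for at the top? The place on the path comes before the height. The transition state comes at 32% of the stretch of the path in which the bonds change. C1-O7 is further along than C4-C2 at the transition state. The blind forecast that the transition state would be central does not hold: judged by how far the bond changes have come, the transition state is early.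

Now the height of that top. The calculation gives a barrier of 17.1 kcal/mol in electronic energy above the complex of the two partners at B3LYP-D3(BJ)/def2-SVP in the gas phase. Beside it stands a barrier of 20.1 kcal/mol in electronic energy above the complex of the two partners at ωB97M-V/def2-TZVP//B3LYP-D3(BJ)/def2-SVP in the gas phase. On the height, the blind forecast of 26.0 kcal/mol for the barrier in electronic energy above the complex of the two partners at B3LYP-D3(BJ)/def2-SVP in the gas phase was 8.9 kcal/mol too high.

Which of the two new bonds moves ahead? I take the mark that each bond reaches in its own change. For the carbon-oxygen bond, C1-O7 reaches half of its change at 30% of the stretch of the path in which the bonds change. For the carbon-carbon bond, C4-C2 reaches half of its change at 54% of that stretch. Concerning the sequence, the blind forecast that C1-O7 would change before C4-C2 along the path holds: along the path C1-O7 changes before C4-C2.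

I keep going toward the product end. C4-C2 is the bond I watch there, beside C1-O7. I stop again past the top, and at 76% of the stretch of the path in which the bonds change the electronic energy at B3LYP-D3(BJ)/def2-SVP in the gas phase is 2.9 kcal/mol above the complex of the two partners, with C4-C2 at 1.98 Å (bond order 0.72), C1-O7 at 1.39 Å (0.94).

One question stays: how does the whole path run from end to end? The blind forecast that the path would run in two stages does not hold: along the path the bonds change in one stage.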